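`O[CH:3]=[O:6].C[C:4](C)=[CH2:5]`

Notes to self on a pair of oxetane closures. Both members use the same alkene, `[CH2:5]=[C:4](C)C`, and a carbonyl partner that carries one hydrogen on the carbonyl carbon C3. In the alkene, C4 bears two methyl groups and C5 is the methylene end. In the carbonyl partner, C3 is double-bonded to O6. The one group that varies sits directly on C3, an atom that gets a new bond: a hydroxy group in `O=CO`, a methyl group in `CC=O`. The labelled reaction for the hydroxy member is `O[CH:3]=[O:6].C[C:4](C)=[CH2:5]>>C[C:4]1(C)[C@H:3](O)[O:6][CH2:5]1`, and for the methyl member `C[CH:3]=[O:6].C[C:4](C)=[CH2:5]>>C[CH:3]1[O:6][CH2:5][C:4]1(C)C`.

Reading the drawings side by side: C4-C3 forms and C5-O6 forms, which gives a ring of four atoms. C4-C5 drops to a single bond, and C3-O6 drops to a single bond. In the product C3 is a ring carbon with four single bonds, one of them to the varied group.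

What would one guess from the structures alone? The forecaster reasoned that the lone pair of the hydroxy group conjugates with the carbonyl and stabilises that reactant. It reasoned that this conjugation would be given up as C3 becomes tetrahedral, so the hydroxy member should pay an extra price. The forecaster thought the methyl group would have much less of this kind to give up. The methyl member was therefore expected to have the lower barrier, with a gap about the size of that lone-pair stabilisation.

Now the energies, with the convention noted once: barriers are counted from the separate reactants, each as the data set optimised it on its own; unless something else is named they are given in electronic energy, in the gas phase, at B3LYP-D3/TZVP. The energies are the RGD1 data set's own, at B3LYP-D3/TZVP; the set assigned each saddle point to its reaction with a trained classifier and reports no path followed from any of them at a DFT level; bond orders and charges are ours, at B3LYP-D3(BJ)/def2-SVP on the data set's geometries.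

On which member comes out below the other: the blind forecast that the methyl member would have the lower barrier does not hold: the barrier in electronic energy at B3LYP-D3/TZVP in the gas phase (above the separate reactants, each as the data set optimised it on its own) for the hydroxy member, 56.1 kcal/mol, is lower than that for the methyl member, 61.0 kcal/mol. The calculation gives the difference directly: the barrier in electronic energy at B3LYP-D3/TZVP in the gas phase (above the separate reactants, each as the data set optimised it on its own) of the hydroxy member lies 4.9 kcal/mol below that of the methyl member. On the size of the gap: the blind forecast of 5.0 kcal/mol for the gap by which the methyl member would lie below the other, both barriers taken in electronic energy at B3LYP-D3/TZVP in the gas phase (above the separate reactants, each as the data set optimised it on its own), came out 9.9 kcal/mol too large.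

Next, the two saddle points side by side. A note on terms: by bond order is meant the Wiberg bond order in the IAO basis, by charge the IAO charge, at B3LYP-D3(BJ)/def2-SVP on the data set's geometries. The varied group stands on C3. The charge there is the thing to ask about at once, and the calculation finds that the charge on C3 at the transition state of the methyl member, 0.26 e, is more negative than that at the transition state of the hydroxy member, 0.39 e. At the methylene end the calculation gives -0.05 e on C5 at the transition state of the hydroxy member and -0.03 e on C5 at the transition state of the methyl member. For the remaining descriptors of the four-atom ring, the two members are about the same in the mean share of their change in bond order that the two forming bonds have made, the charge on C4, the charge on O6 and the synchronicity, all at the transition state. On position, the transition state is central in both members.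

Finally the product side, where C3 keeps its varied group next to the ring oxygen O6: the reaction energy in electronic energy at B3LYP-D3/TZVP in the gas phase (between the molecules of the two sides, each as the data set optimised it on its own) for the hydroxy member, 9.2 kcal/mol, is higher than that for the methyl member, 1.0 kcal/mol.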